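Question: how high is the barrier for the addition of `C#CBr` to `C[N-][N+]#CC(C)(C)C`, and what does the answer depend on?

Read the structures as drawn. In `CC(C)(C)[C:3]#[N+:6][N-:1]C` the carbon C3 bears a tert-butyl group, and N1, with its formal negative charge, bears a methyl group; N6 lies between them. In `Br[C:8]#[CH:4]` the carbon C8 bears bromine and C4 bears hydrogen. C3-C8 forms and N1-C4 forms in the same step, so a five-membered ring closes: `Cn1cc(Br)c(C(C)(C)C)n1`.

The forecaster reasoned that a dipole of this kind should react readily with a polarizable alkyne. It expected the tert-butyl group on C3 to come close to the bromine on C8 and thought that this would add to the barrier. For the reaction energy the forecaster argued that two pi bonds would be traded for two sigma bonds and that the flat, fully conjugated ring would add stability, so a large release of energy was expected.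

A convention comes before any energy: unless something else is named, an energy here is an electronic energy at ωB97M-V/def2-TZVP on geometries from B3LYP-D3(BJ)/def2-SVP in the gas phase, and a barrier is counted from the separated molecules. For the saddle point the calculation finds a barrier in electronic energy above the separated molecules at ωB97M-V/def2-TZVP//B3LYP-D3(BJ)/def2-SVP in the gas phase that comes to 6.0 kcal/mol. On this height, the blind forecast of 13.0 kcal/mol for the barrier in electronic energy above the separated molecules at ωB97M-V/def2-TZVP//B3LYP-D3(BJ)/def2-SVP in the gas phase was 7.0 kcal/mol too high. The ring closure itself has a reaction energy in electronic energy between the separate, relaxed molecules of the two sides at ωB97M-V/def2-TZVP//B3LYP-D3(BJ)/def2-SVP in the gas phase that comes to -118.0 kcal/mol. The blind forecast of -78.0 kcal/mol for the reaction energy in electronic energy between the separate, relaxed molecules of the two sides at ωB97M-V/def2-TZVP//B3LYP-D3(BJ)/def2-SVP in the gas phase was 40.0 kcal/mol too high.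

Now the kind of energy is varied. With the vibrational ground level included, going from electronic energy to electronic energy with zero-point energy at B3LYP-D3(BJ)/def2-SVP in the gas phase moves the barrier, counted from the separated molecules, by 0.8 kcal/mol, which counts as about the same. For the thermal step beyond that, going from electronic energy to enthalpy at B3LYP-D3(BJ)/def2-SVP in the gas phase moves the barrier, counted from the separated molecules, by 0.3 kcal/mol, which counts as about the same. Free energy is a different matter: going from electronic energy to free energy (harmonic, 1 atm) at B3LYP-D3(BJ)/def2-SVP in the gas phase raises the barrier, counted from the separated molecules, by 12.9 kcal/mol. The treatment of low modes after Grimme places each vibration's entropy between that of a harmonic oscillator and that of a free rotor, the closer to the rotor the softer the vibration, while zero-point energy and enthalpy stay harmonic. With it, going from electronic energy to free energy (low modes after Grimme, 1 atm) at B3LYP-D3(BJ)/def2-SVP in the gas phase raises the barrier, counted from the separated molecules, by 12.8 kcal/mol. Changing the standard state of the harmonic value leads to a barrier in free energy (harmonic, 1 M) above the separated molecules at ωB97M-V/def2-TZVP//B3LYP-D3(BJ)/def2-SVP in the gas phase that comes to 17.0 kcal/mol.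

Finally the starting point of the count. The two partners form a complex on the way to the saddle point, and from there one obtains a barrier in electronic energy above the complex of the two partners at ωB97M-V/def2-TZVP//B3LYP-D3(BJ)/def2-SVP in the gas phase that comes to 11.7 kcal/mol. At the level of the geometries, counted from the complex of the two partners the barrier in electronic energy at B3LYP-D3(BJ)/def2-SVP in the gas phase is 7.8 kcal/mol higher than counted from the separated molecules. One caution: in a basis of this size each partner borrows the other's basis functions once the two are close, which lowers the complex and the transition state by a few kcal/mol against the separated molecules (basis-set superposition).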